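A: The forecaster's first thought on seeing `[CH2:8]=[CH:10][CH2:1][O:5][c:9]1[cH:11][cH:2][cH:3]cc1F` next to `[CH2:1]=[CH:10][CH2:8][C@@H:11]1[CH:2]=[CH:3]C=C(F)[C:9]1=[O:5]` was of a sigmatropic shift. It pictured the allyl group moving from O5 to the ring carbon C11 in one pericyclic event.

B: Read me the bonds off the drawing.

A: O5-C1 breaks and C11-C8 forms. C9-O5 rises to a double bond, and so does C1-C10, while C10-C8 drops to a single bond. The atoms O5, C1, C10, C8, C11 and C9 make up the six-membered ring of the transition state, which has the boat shape. The fluorine stands on the ring carbon next to C9, on the side away from C11.

B: How did the forecaster get from there to a barrier?

A: By two arguments. The forecaster reasoned that the ring gives up its aromatic stabilisation on the way to the dienone, so that the bond-forming end would be resisted. It thought the boat arrangement would cost some further energy over a chair. The fluorine was expected to matter only slightly.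

B: And the geometry at the saddle point?

A: The forecaster argued that the oxygen lone pair would assist the cleavage at C1, so the breaking bond should be the looser of the two. It expected the loss of aromatic stabilisation to keep the transition state from lying near the reactant, and it guessed a position midway between the two ends.

B: Then to the optimised structure. What is the carbon-carbon distance?

A: The saddle point has C11-C8 measuring 2.27 Å at the transition state, against C11-C8 measuring 1.57 Å at the product end of the path. On this distance, the blind forecast of 2.25 Å for C11-C8 at the transition state was 0.02 Å too short, which counts as a hit.

B: Now the ether bond.

A: It starts with O5-C1 measuring 1.42 Å at the reactant end of the path, and the saddle point shows O5-C1 measuring 2.24 Å at the transition state. The forecast of 1.95 Å for O5-C1 was 0.29 Å too short.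

B: Lengths are one gauge. What do the bond orders say about how far each bond has come?

A: A convention beforehand: by bond order is meant the Wiberg bond order in the IAO basis, by charge the IAO charge, at B3LYP-D3(BJ)/def2-SVP. The calculation finds a bond order of 0.34 for C11-C8 at the transition state and a bond order of 0.23 for O5-C1. In terms of progress, C11-C8 has made 36% of its change in bond order, whereas O5-C1 has made 76% of its change in bond order.

B: Which gives what for the pair?

A: The two forming and breaking bonds have made 56% of their change in bond order on average. As to where the saddle point lies, the blind forecast that the transition state would be central holds: the saddle point is central.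

B: Does the ring outside the six atoms take part?

A: C11-C2 and C2-C3 lie there, and the computed structure carries a bond order of 1.27 for C11-C2 at the transition state and a bond order of 1.57 for C2-C3.

B: What remains is the height. How are the energies counted?

A: Throughout, energies are given in electronic energy at ωB97M-V/def2-TZVP//B3LYP-D3(BJ)/def2-SVP in the gas phase, unless something else is named, and a barrier is counted from the minimum at the reactant end of the path. The product end lies at a 10.5 kcal/mol reaction energy in electronic energy between the minima at the two ends of the path at ωB97M-V/def2-TZVP//B3LYP-D3(BJ)/def2-SVP in the gas phase.

B: And the climb itself?

A: The boat path comes with a barrier of 43.2 kcal/mol in electronic energy above the minimum at the reactant end of the path at ωB97M-V/def2-TZVP//B3LYP-D3(BJ)/def2-SVP in the gas phase. Set against that number, the blind forecast of 38.0 kcal/mol for the barrier in electronic energy above the minimum at the reactant end of the path at ωB97M-V/def2-TZVP//B3LYP-D3(BJ)/def2-SVP in the gas phase was 5.2 kcal/mol too low.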